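The forecaster had the structures and the bonds that change, and it had none of the calculated numbers. You are in the same seat now, so let us read the drawing together. Here is the reaction: `C1CCCCCCN1c1n2c(n[c:7](c1-c1c(cc(C#N)cc1)F)[Cl:9])ncn2.c1c(cc[c:6]([O-:5])c1)F>>c1(c(-c2[c:7]([O:5][c:6]3ccc(F)cc3)nc3n(c2N2CCCCCCC2)ncn3)ccc(C#N)c1)F.[Cl-:9]`. The change drawn is an attack of an anion on a halogen-bearing aromatic carbon. What can you read off directly? In the substrate, C7 bears Cl9, and O5 is the negatively charged oxygen of the 4-fluorophenoxide. C7-O5 forms, C7-Cl9 breaks, and Cl9 appears on the product side as chloride. One convention for what comes: the charges and the Wiberg bond orders stem from GFN2-xTB.

So what did the forecaster make of this drawing? The forecaster reasoned that C7 was well activated because a ring nitrogen stood beside it and the fused triazole ring drew density out of the pyrimidine. And the attacking partner? The forecaster judged the 4-fluorophenoxide a moderate nucleophile, and it thought the para fluorine made it slightly weaker. The forecaster reasoned that chloride was a good leaving group. The forecaster expected the naked anion and the polar substrate to bind tightly in the gas phase, and it reasoned that part of that binding had to be given up to reach the transition state. What should that transition state look like? The forecaster pictured C7-O5 as largely formed there, and it pictured C7-Cl9 as moderately stretched. The forecaster concluded on one free energy barrier from the activated ring, the moderate nucleophile and the lost binding.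

Now you can open the calculation. Geometries and energies rest on the neural network potential OrbMol v2. Gas-phase free energy (1 atm, 298 K, low modes treated after Grimme) is meant, counted from the two partners' complex. How high is the climb? The calculation gives a 10.3 kcal/mol barrier. The blind guess of 12.0 kcal/mol for the barrier came out 1.7 kcal/mol too high. The step as a whole comes with a reaction energy of -14.0 kcal/mol between the minima at either end, where the products stay together as one complex. The start is one located arrangement of the partners, in one conformer, which need not be the lowest.

Now look inside the saddle point. Where does the charge stand? The substrate has taken up electron density at the saddle point, and the 4-fluorophenoxide has given up electron density at the transition state. What about the bonds around O5 and C7? Here you find C7-O5 with a bond order of 0.44 in the transition state and C7-Cl9 with a bond order of 0.92. The other bond at the oxygen appears as C6-O5 with a bond order of 1.18.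

Last come the lengths, one bond at a time. For the bond to oxygen, you have C7-O5 of length 1.33 Å at the product end, beside C7-O5 at 1.84 Å at the transition state. The guess of 1.90 Å for C7-O5 turned out 0.06 Å too long. For the bond to chlorine, the optimised structures show a C7-Cl9 length of 1.74 Å in the path's first minimum, beside C7-Cl9 of length 1.78 Å in the transition structure. The forecast of 2.05 Å for C7-Cl9 ended up 0.27 Å too long. The potential was trained to match ωB97M-V/def2-TZVPD. A correction fitted to DFT on steps of this kind lowered the energy of the saddle point by three tenths of a kcal/mol.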